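Which groups sit on the reacting atoms? In the reactant `C[C:2]([C:4]#[C:5][NH2:1])([OH:6])[CH2:8]O` the carbon C2 carries four substituents: a methyl group, the hydroxyl oxygen O6, the hydroxymethyl carbon C8 and the alkyne carbon C4. C4 is triply bonded to C5, and C5 bears the amino nitrogen N1. In the product `C/[C:2](=[C:4](/[C-:5]=[NH2+:1])[CH2:8]O)[OH:6]` the hydroxymethyl group stands on C4, C2 is drawn with a double bond to C4, and C5 carries a formal negative charge next to a positively charged N1.

Which bonds have to change for that? The bond C2-C8 breaks and the bond C8-C4 forms, so the hydroxymethyl group moves from one carbon to its neighbour. The bond C2-C4 rises to a double bond, as does C5-N1, while the triple bond C4-C5 drops to a single bond. The three carbons C2, C4 and C8 make up a three-membered ring at the transition state, while N1, C5 and O6 lie outside it.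

What would one expect from the structures alone? The forecaster reasoned that the migration lacks a strong pull, since no cation waits at the receiving carbon. It reasoned that the migrating carbon is saturated and should neither steady a bridged arrangement nor leave easily. The amino group and the hydroxyl group were expected to give only limited help, so the forecaster expected a costly step. The forecaster thought that the new bond to C4 would stay weak until C8 sits nearly over C4, so that the breaking would run ahead of the forming. The forecaster judged the step to be energy-consuming, and the transition state should therefore lie late. The whole shift was expected to pass in one continuous motion over a single bridged saddle.

Two conventions are needed for the walk along the path. On energies, what follows is electronic energy at B3LYP-D3(BJ)/def2-SVP in the gas phase wherever nothing else is named, with each barrier counted from the minimum at the reactant end of the path. On bonding, bond orders are Wiberg bond orders in the IAO basis.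

Where do C8 and its two partner carbons stand on the way up? The calculation places a point there: 24% into the stretch of the path in which the bonds change, the electronic energy at B3LYP-D3(BJ)/def2-SVP in the gas phase stands at 44.4 kcal/mol above the minimum at the reactant end of the path; C8-C4 is 2.11 Å long (bond order 0.14), C2-C8 is 1.86 Å long (0.69).

What is there to look at next? The region of the summit, where C8 bridges C2 and C4. Just past the top, 51% into that stretch the energy stands at 56.8 kcal/mol; C8-C4 is 1.84 Å long (bond order 0.53), C2-C8 is 2.08 Å long (0.33).

How high is the summit itself? The path's own level yields a barrier of 57.1 kcal/mol in electronic energy above the minimum at the reactant end of the path at B3LYP-D3(BJ)/def2-SVP in the gas phase. A single-point energy on the same geometries gives a barrier of 60.1 kcal/mol in electronic energy above the minimum at the reactant end of the path at ωB97M-V/def2-TZVP//B3LYP-D3(BJ)/def2-SVP in the gas phase. On the height, the blind forecast of 55.0 kcal/mol for the barrier in electronic energy above the minimum at the reactant end of the path at B3LYP-D3(BJ)/def2-SVP in the gas phase lies 2.1 kcal/mol under the calculated value.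

Where along the bond changes does the summit fall? The blind forecast that the transition state would be late does not hold: judged by how far the bond changes have come, the transition state is central.

Does the path show any pause? Regarding its shape, the forecast that the path would run in one stage holds: the path has a single stage.

And the sequence of the two bonds at C8? C2-C8 reaches half of its change at 40% of the stretch of the path in which the bonds change, and C8-C4 reaches half of its change at 50% of that stretch. As to the sequence, the blind forecast that C2-C8 would change before C8-C4 along the path has the numbers leaning in its favour: they put C2-C8 ahead, though not by enough on every measure for a firm call.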